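We change one thing on the board: the group on the methylene carbon of a primary amine. In one member it is pentafluorophenyl, in the other isobutyl. Let us draw the pentafluorophenyl member in full: `C[C:6](C)=[O+:4][O-:2].Fc1c(F)c(F)c(C[NH2:1])c(F)c1F>>C[C:6](C)([O:4][OH:2])[NH:1]Cc1c(F)c(F)c(F)c(F)c1F`. The isobutyl member starts from the amine `CC(C)CC[NH2:1]`, and the other reactant, `C[C:6](C)=[O+:4][O-:2]`, stands unchanged in both. Reading the drawing, C6-N1 forms, O2-H1 forms and N1-H1 breaks in the same step, while C6-O4 drops to a single bond. The group sits on none of these atoms. It stands on the methylene carbon bound to N1, one carbon away from the reacting nitrogen.

Two questions stand open on the board. What does this swap do to the barrier? And does it reach the hydrogen moving from N1 to O2, or does it stop at C6-N1?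

We take the energy question now. What follows is electronic energy at ωB97M-V/def2-TZVP on geometries from B3LYP-D3(BJ)/def2-SVP in the gas phase, with each barrier counted from the separated molecules, wherever nothing else is named. In the calculation, from the isobutyl member to the pentafluorophenyl member the barrier in electronic energy above the separated molecules at ωB97M-V/def2-TZVP//B3LYP-D3(BJ)/def2-SVP in the gas phase goes up by 2.9 kcal/mol, from -7.0 kcal/mol to -4.1 kcal/mol.

For the transition states we also need a yardstick. By bond order is meant the Wiberg bond order in the IAO basis, at B3LYP-D3(BJ)/def2-SVP.

Let us put the two saddle points side by side. The changed group stands one carbon from N1. The bond to ask about now is C6-N1, the new contact at that nitrogen. In the optimised structures, C6-N1 at the transition state of the pentafluorophenyl member, 2.08 Å, is shorter than that bond at the transition state of the isobutyl member, 2.15 Å. Then the hydrogen on its way: how long is O2-H1 at each saddle point? On the computed geometries, O2-H1 at the transition state of the isobutyl member, 1.93 Å, is longer than that bond at the transition state of the pentafluorophenyl member, 1.81 Å. And N1-H1, the bond that breaks, with the overall progress and the evenness of the changes? The two members are about the same in the N1-H1 distance, the mean share of their change in bond order that the three forming and breaking bonds have made and the synchronicity, all at the transition state.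

Which bond has come furthest within each member? At the transition state of the isobutyl member, C6-N1 is further along than O2-H1, and N1-H1 and O2-H1 are about equally far along at the transition state of the isobutyl member. C6-N1 is further along than O2-H1 at the transition state of the pentafluorophenyl member, and at the transition state of the pentafluorophenyl member, N1-H1 and O2-H1 are about equally far along. Placing both on the path, the transition state is early in both members.

Now the other end of the step, which we write as `CC(C)(NCc1c(F)c(F)c(F)c(F)c1F)OO` for the pentafluorophenyl member. For the whole step, the calculation finds that the reaction energy in electronic energy between the separate, relaxed molecules of the two sides at ωB97M-V/def2-TZVP//B3LYP-D3(BJ)/def2-SVP in the gas phase for the pentafluorophenyl member, -42.5 kcal/mol, is higher than that for the isobutyl member, -44.4 kcal/mol.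

Does the barrier go with the C6-N1 distance here?

In this pair the lower barrier in electronic energy above the separated molecules at ωB97M-V/def2-TZVP//B3LYP-D3(BJ)/def2-SVP in the gas phase goes with the longer C6-N1 distance at the transition state.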